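How high is the barrier for this step? I turn to the drawing: `[Rh+2:1]<-1<-2<-3<-4(<-[n:3]5c(cnc(C#N)c5N5C[C@@H](C)N(CC5)C(C5CC5)=O)-c5cnn([cH:6]5)C)([O:4]C(=[O:5])C(C)(C)C)<-[cH]5[cH]4[cH]3[cH]1[cH-]52>>[Rh+2:1]<-1<-2<-3<-4<-5([c:6]6n(ncc6-c6[n:3]5c(c(nc6)C#N)N5CCN([C@@H](C5)C)C(C5CC5)=O)C)(<-[O:4]=C(C(C)(C)C)[OH:5])<-[cH-]5[cH]1[cH]4[cH]2[cH]35`. OrbMol v2 (a neural network potential) provided both energies and geometries. I begin at the metal. At the start Rh1 carries cyclopentadienyl and pivalate. The pivalate reaches Rh1 through O4, while its other oxygen, O5, stays off the metal. Rh1 also carries N3, a nitrogen of a pyrazine ring. That ring has a pyrazole on the carbon at one side of N3 and a piperazine, attached through nitrogen, on the carbon at the other side. A cyano group sits beside the piperazine carbon. The far nitrogen of the piperazine bears a cyclopropanecarbonyl group, and a methyl group sits on the ring carbon next to that nitrogen. The pyrazole has a methyl group on a nitrogen, and beside that nitrogen lies C6, carrying H6.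

Now I find the atoms that move. By the drawing, Rh1-C6 and H6-O5 form, and C6-H6 breaks. The new bond closes a ring through Rh1, N3, C6 and the carbons that link the pyrazine to the pyrazole. The step is a metalation of an aromatic carbon by rhodium, with the proton passed to a bound carboxylate. I note the limits of the step. Opening the carboxylate chelate comes before this step and is not in the barrier. The complex carries one positive charge overall, with no counterion.

The drawing leaves questions. How far has each bond travelled at the top? Does H6 pass in line between C6 and O5? Do O4 and N3 stay on the metal?

I take the metal and its new carbon first. Rh1-C6 is 2.76 Å at the outset, 2.18 Å at the top and 2.00 Å at the finish. Then I follow the proton. C6-H6 goes from 1.08 Å at the outset to 1.26 Å at the top. H6-O5 passes from 1.36 Å at the top to 0.98 Å at the finish. At the top the angle C6-H6-O5 comes to 175°. Next I check the atoms that stay on Rh1. Rh1-O4 comes to 2.08 Å at the top, against 2.04 Å at the outset and 2.14 Å at the finish. At the outset Rh1-N3 is 2.13 Å, at the top 2.21 Å, at the finish 2.19 Å. At the top the angle O4-Rh1-C6 comes to 92°.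

That settles the shape, and I turn to the energies. OrbMol v2 aims to copy ωB97M-V/def2-TZVPD; a small network trained at this level on like steps corrected its electronic energies. Zero-point energy is missing from the electronic energies, and a hydrogen moves in this step. The measure is gas-phase electronic energy, from the first minimum. The step passes through a saddle point 8.0 kcal/mol above the start. The path was traced from a single starting conformer. The end lies 11.5 kcal/mol below the start. From there I count an activation barrier of 19.5 kcal/mol for the way back.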